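What changes between the two sides of this step?

The groups on and next to the reacting atoms can be read off the drawing: `CS[C:1]([O:5][CH2:6][C:9](C(F)(F)F)=[CH2:3])=[S:4]>>CS[C:1](=[O:5])[S:4][CH2:3][C:9](C(F)(F)F)=[CH2:6]`. As drawn, from left to right, this step is a [3,3] rearrangement of an O-allylic thiono compound to the S-allylic thiolo compound, drawn as one step.

On the left, C1 is the carbon of a thiocarbonyl group, with a double bond to S4, a single bond to O5 and a further single bond to a sulfur that bears a methyl group. O5 is bonded to the methylene carbon C6. C6 is joined to C9, which bears a trifluoromethyl group and a double bond to the terminal methylene carbon C3.

On the right, C1 is the carbon of a carbonyl group with O5 as its oxygen, and its two single bonds run to S4 and to the sulfur that bears the methyl group. S4 is bonded to the methylene carbon C3. C3 is joined to C9, which bears the trifluoromethyl group and a double bond to C6, now the terminal methylene carbon.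

S4-C3 is the new bond on the product side, and O5-C6 is lost. C1-O5 rises to a double bond, and S4-C1 drops to a single bond. C6-C9 rises to a double bond, and C9-C3 drops to a single bond.

The energies are electronic, in the gas phase; each reaction energy is taken between the reactant and the product, each at its lowest located minimum; one set of geometries, optimised at B3LYP-D3(BJ)/def2-SVP, serves both levels. From M06-2X/def2-TZVP to ωB97M-V/def2-TZVP this step's reaction energy goes from -14.9 kcal/mol to -16.0 kcal/mol, a shift of -1.1 kcal/mol. Within the class, over 344 counted steps, the same change of level shifts the reaction energy by -1.4 kcal/mol in the median, by -1.8 kcal/mol to -1.1 kcal/mol in eight of ten; among those counted, this step lies at the upper end of that span. As to a further step of the class, the reaction energy at ωB97M-V/def2-TZVP is estimated as the one at M06-2X/def2-TZVP less 1.4 kcal/mol, give or take 0.4 kcal/mol (how far the span above reaches from its median); the margin tells how well the one level can stand in for the other in this class, not how accurate either is. This step by the rule: -14.9 kcal/mol less 1.4 kcal/mol comes to -16.3 kcal/mol; the calculation at ωB97M-V/def2-TZVP has -16.0 kcal/mol; the difference, 0.3 kcal/mol, is inside the margin.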